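The bonds at stake in `C[n:2]1[n:9][n:5][c:6](-c2ccc(C3CC3)cc2)[n:3]1>>C[N-:2][N+:3]#[C:6]c1ccc(C2CC2)cc1.[N:9]#[N:5]` are these: C6-N5 and N2-N9 break, while C6-N3 and N9-N5 change their order. No pair of atoms that starts apart ends up joined. The reactant is a tetrazole, a ring of five atoms with four nitrogens and one carbon: going round, N2, N9, N5, C6 and N3, with N3 closing back onto N2. N2 carries the methyl group and C6 carries the para-cyclopropylphenyl group. The two bonds that break are the ring bonds on either side of the pair N9 and N5, so the ring comes apart into two fragments: N9 and N5 on one side, and the chain N2, N3, C6 on the other.

Each of N9 and N5 loses its other ring neighbour. The two atoms are left bonded to each other alone, and they depart as dinitrogen, drawn with a triple bond. The chain keeps both its substituents, the methyl group on N2 and the aryl group on C6, and N2 and N3 stay bonded to each other. C6 starts with three neighbours, the aryl carbon, N3 and N5, and ends with two; its link to N3 is drawn as a triple bond in the product. N3 has the same two neighbours on both sides of the arrow, N2 and C6, and bears a formal positive charge in the product as drawn. N2 is left with the methyl carbon and N3, and bears a formal negative charge. The tetrazole as drawn has no formal charges, and the nitrile imine is neutral overall. The benzene ring and the cyclopropane ring are drawn the same on both sides.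

How high is the saddle point between these two sides?

Each number in a solvent rests on single points at the gas-phase geometries, in electronic energy at B3LYP-D3(BJ)/def2-SVP, and is set against the gas phase; the barrier is counted from the minimum at the reactant end of the path; up to 0.5 kcal/mol counts as about the same. The calculation finds a barrier of 43.9 kcal/mol in the gas phase for this step. The arrow takes one molecule to two, `C[N-:2][N+:3]#[C:6]c1ccc(C2CC2)cc1` and `[N:9]#[N:5]`. With the conductor-like model, acetonitrile raises the barrier by 3.2 kcal/mol; toluene raises it by 1.8 kcal/mol. With SMD, acetonitrile raises the barrier by 4.4 kcal/mol; toluene raises it by 2.7 kcal/mol. Between the conductor-like model and SMD the barrier differs most for acetonitrile: by 1.2 kcal/mol, SMD's being the higher. Charges are IAO charges. The labelled atoms are, as drawn, N2, N9, N5, C6 and N3 of the tetrazole ring, and the bonds that change at them are C6-N5 and N2-N9, which break, and C6-N3 and N9-N5, which stand as triple bonds on the product side. The labelled atoms bear 0.49 e less charge, whatever its sign, at the transition state than at the reactant end of the path. Of every 100 steps computed alike whose labelled atoms bear over 0.10 e less charge, signs aside, at the transition state, acetonitrile in the conductor-like model lowers the barrier in 31, leaves it about the same in 35 and raises it in 34: this step is one of the 34 with the higher barrier; in SMD acetonitrile raises this step's barrier.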